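Which bonds have to be made and broken on the way across `CC(C)(C)[C:1]([CH+]/[CH:3]=[CH:7]/C)=[CH2:8]>>CC(C)(C)[C+:1]1C=[CH:3][C@@H:7](C)[CH2:8]1`? The step drawn here, read from left to right, is a 4 pi electrocyclic ring closure of a pentadienyl cation.

Start with the left-hand side and read it atom by atom. What is the reactant? It is an open chain of five carbons carrying a positive charge, with no ring anywhere. At one end stands C8, a methylene carbon, double-bonded to C1. C1 carries a tert-butyl group and joins the unlabelled carbon in the middle of the chain, which has one hydrogen and, as drawn, the formal positive charge. From that middle carbon the chain runs on to C3, and C3 is double-bonded to C7. C7 is the other end of the chain, and it carries one hydrogen and a methyl group.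

Which atoms have to meet? The two ends of the chain, C8 and C7, and that gives the one bond that is made, C8-C7. Which bonds are broken? None outright: C8-C1 drops to a single bond, and C3-C7 drops to a single bond. What about the tert-butyl group and the methyl group? Neither takes part in any bond change, and each stays on its own carbon.

What is new on the right? A ring of five carbons, closed by C8-C7. C8 is now a ring methylene, and C7 is a stereocentre holding its methyl group and its hydrogen. The one double bond of the ring joins C3 to the carbon that carried the charge, and the formal positive charge now stands on C1.

The geometries come from B3LYP-D3(BJ)/def2-SVP; the barriers, electronic energies in the gas phase, count from the reactant at its lowest located minimum. The barrier of this step: 7.1 kcal/mol at M06-2X/def2-TZVP; 5.8 kcal/mol at ωB97M-V/def2-TZVP; the move, -1.3 kcal/mol. The class's own record, 87 steps computed alike: a median move of -1.2 kcal/mol, eight of ten from -1.7 kcal/mol to -0.7 kcal/mol: this step lies inside that span. A next step of this class computed alike: its barrier at M06-2X/def2-TZVP plus the class's median, give or take 0.5 kcal/mol, is what to expect at ωB97M-V/def2-TZVP: it held in eight of ten or more of these steps. On this step itself 7.1 kcal/mol with the median added gives 5.9 kcal/mol, 0.1 kcal/mol from the 5.8 kcal/mol at ωB97M-V/def2-TZVP: within that allowance; taken as it is, the barrier at M06-2X/def2-TZVP misses that at ωB97M-V/def2-TZVP by 1.3 kcal/mol; this step is one of the 87 steps counted.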